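`Clc1ccccc1-c1cccc([C:10]2=[CH:9][C:3](=[O:2])[C:6](=[O:8])[O:1]2)c1`

C6 carries the carbonyl oxygen O8 and is bonded to the ring oxygen O1 and to C3; C3 carries the carbonyl oxygen O2, and its other ring neighbour is C9, which bears one hydrogen and is doubly bonded to C10; C10 bears an aryl group and closes the ring onto O1. The step as drawn is `Clc1ccccc1-c1cccc([C:10]2=[CH:9][C:3](=[O:2])[C:6](=[O:8])[O:1]2)c1>>Clc1ccccc1-c1cccc([C:10]([CH:9]=[C:3]=[O:2])=[O:1])c1.[C-:6]#[O+:8]`. The step drawn here, read from left to right, is a loss of carbon monoxide from a furan-2,3-dione to an alpha-oxoketene. The reactant `[O:2]=[C:3]1[CH:9]=[C:10](c2cccc(-c3ccccc3Cl)c2)[O:1][C:6]1=[O:8]` is a five-membered ring of one oxygen and four carbons. Its aryl group is a phenyl ring with an ortho-chlorophenyl group at the meta position. On the product side stand two separate molecules. One is `[O:2]=[C:3]=[CH:9][C:10](=[O:1])c1cccc(-c2ccccc2Cl)c1`, an open chain in which C10 is a ketone carbon, doubly bonded to O1 and still bearing the aryl group. C9 links C10 to C3, the ketene carbon, which has double bonds to both C9 and O2. The other is `[C-:6]#[O+:8]`, made up of C6 and O8 alone, drawn with a triple bond, a formal negative charge on C6 and a formal positive charge on O8. Two bonds break: O1-C6 and C6-C3. No bond joins two atoms that were unbonded in the reactant. The new bonding lies between atoms already bonded: O1-C10 rises to a double bond, C3-C9 rises to a double bond, C9-C10 drops to a single bond, and C6-O8 is a double bond in the ring and a triple bond in the product. One set of geometries, optimised at B3LYP-D3(BJ)/def2-SVP, serves both levels; a reaction energy is the difference between the separate, relaxed molecules of the two sides; the energies are electronic, in the gas phase. At B3LYP-D3(BJ)/def2-SVP this step's reaction energy is 22.2 kcal/mol; at B3LYP-D3(BJ)/def2-TZVP it is 15.7 kcal/mol; that is a shift of -6.5 kcal/mol. Among the 350 steps counted for this class, the shift has a median of -6.6 kcal/mol, eight of ten from -7.7 kcal/mol to -6.1 kcal/mol; this step is among those counted and lies inside that span. As to a further step of the class, the class's rule gives that step's reaction energy at B3LYP-D3(BJ)/def2-TZVP as the one at B3LYP-D3(BJ)/def2-SVP less 6.6 kcal/mol, give or take 1.1 kcal/mol, as far as that span reaches from the median; it is the shift's spread that the margin measures: how near either level comes to the true value is another matter. For this step the rule yields 22.2 kcal/mol less 6.6 kcal/mol, that is 15.6 kcal/mol; the calculation at B3LYP-D3(BJ)/def2-TZVP has 15.7 kcal/mol; the two values lie 0.1 kcal/mol apart, inside the margin.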